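`C#[C:1][CH:6](C=C)[C-:8]=[NH2+:5]`

C8-C1 forms and C6-C1 breaks across `C#[C:1][CH:6](C=C)[C-:8]=[NH2+:5]>>C#[C:1]/[C:8]([NH2:5])=[CH:6]/C=C`. In this step a carbon-carbon bond forms, a carbon-carbon bond breaks, a carbon-carbon single bond becomes a double bond and a carbon-nitrogen double bond becomes a single bond; the steps of its class, steps that start from one molecule, taken from a public data set and computed anew, all share this pattern of bonds between the same elements. The sorting looks at the changing bonds and at which of them share an atom, at nothing beyond in the molecule; the members hold up to 9 non-hydrogen atoms.

The reactant `C#[C:1][CH:6]([C-:8]=[NH2+:5])C=C` is an open chain of seven non-hydrogen atoms, and its branch point is C6, a carbon that bears one hydrogen and three carbon neighbours: C1, C8 and the inner carbon of a vinyl group. C1 is the inner carbon of a terminal alkyne: it is bonded to C6 on one side and triple-bonded on the other to a carbon carrying one hydrogen. C8 has two neighbours, C6 and N5, carries no hydrogen and holds a formal negative charge. N5 holds a formal positive charge, carries two hydrogens and is double-bonded to C8. The two charges stand on adjacent atoms and the molecule is neutral overall. The ethynyl group starts on C6 and ends on C8. C8-N5 drops to a single bond and C8-C6 rises to a double bond. At the saddle point C1, C6 and C8 form a three-membered ring, and N5 lies outside it. In the product `C#[C:1]/[C:8]([NH2:5])=[CH:6]/C=C` the formal charges are gone: C8 now bears the ethynyl group and an amino group, and C6 bears its hydrogen and the vinyl group across the new double bond from C8.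

In this class one molecule passes through the saddle point; its barriers here are measured from the minimum at the reactant end of the path, at B3LYP-D3(BJ)/def2-SVP, on that level's own geometries and harmonic frequencies, the gas ideal at 1 atm, 298.15 K. To reach a free energy of activation the electronic barrier is corrected for zero-point energy, for thermal enthalpy and, through minus the temperature times its change, for entropy. This step's barrier goes from 26.0 kcal/mol in electronic energy to 24.0 kcal/mol in free energy: by -2.0 kcal/mol. A lone molecule gives up neither its translation nor much of its rotation on the way up, so the entropy term stays small: -0.1 kcal/mol. 114 of this class's steps give a median correction of -1.3 kcal/mol; their middle four fifths span -2.2 kcal/mol to -0.5 kcal/mol; the step told here lies inside that range. With only the electronic barrier of a further step in hand: take off 1.3 kcal/mol, keep 0.9 kcal/mol as margin; at least four of five counted steps lay inside. Here: 26.0 kcal/mol less 1.3 kcal/mol leaves 24.7 kcal/mol, against 24.0 kcal/mol computed: 0.7 kcal/mol apart, inside the margin.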